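Question: for the fragmentation `C=[CH:4]/[N:7]=[C:3](/C)[NH:9]O>>C[C:3]#[N:7].C=[CH:4][NH:9]O`, how high is the barrier and what is the reaction energy? The convention of the answer is as follows: the level is B3LYP-D3/TZVP in the gas phase and the energies are given in electronic energy, unless something else is named; a barrier is counted from the reactant as the data set optimised it on its own. Bond orders and charges are ours, at B3LYP-D3(BJ)/def2-SVP on the geometries of the RGD1 data set; the energies are that set's own, at B3LYP-D3/TZVP; the set assigned the saddle point to this reaction with a trained classifier, and it reports no path followed from it at a DFT level.

Solution. Read the reactant `C=[CH:4]/[N:7]=[C:3](/C)[NH:9]O` from the labels. C3 carries a methyl group, a double bond to N7 and a single bond to N9. N9 bears one hydrogen and a hydroxyl group. N7 is bonded on its other side to C4, the inner carbon of a vinyl group. The products are `C[C:3]#[N:7]` and `C=[CH:4][NH:9]O`. In the nitrile, C3 keeps its methyl group and N7 and nothing else. In the second product the vinyl carbon C4 is bonded to N9, which keeps its hydrogen and its hydroxyl group.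

Setting the two sides next to each other gives the list of changes. C4-N7 breaks and N9-C3 breaks, while N9-C4 forms. The C3-N7 double bond of the reactant is drawn as a triple bond in the nitrile. No hydrogen changes its place. The four atoms C3, N7, C4 and N9 are the only reacting ones, and at the saddle point they form a ring of four atoms, in which the vinyl carbon stands between the nitrogen it had and the nitrogen it gets.

What does that ring look like? The calculation gives N9-C4 at 1.69 Å and C4-N7 at 1.89 Å and N9-C3 at 1.51 Å at the transition state.

How far has each bond changed there? For the terms: charges are IAO charges and bond orders are Wiberg bond orders in the IAO basis, at B3LYP-D3(BJ)/def2-SVP on the data set's geometries. On the new bond, N9-C4 has made 58% of its change in bond order at the transition state. On the two breaking bonds, C4-N7 has made 54% of its change in bond order, and N9-C3 has made 26% of its change in bond order. The comparison of the two exchanges at the vinyl carbon is this: N9-C4 and C4-N7 are about equally far along at the transition state. For the link of C3 to the hydroxylamine nitrogen, C4-N7 is further along than N9-C3 at the transition state. The growing nitrile bond shows a C3-N7 bond order of 2.02 at the transition state.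

Where does the saddle point stand between the two sides? By the calculation, the three forming and breaking bonds have made 46% of their change in bond order on average, and this is a central transition state. As a measure of how evenly the changes are shared, the calculation gives a synchronicity of 0.79 at the transition state.

How high is the four-membered saddle point? The calculation gives a 75.4 kcal/mol barrier in electronic energy at B3LYP-D3/TZVP in the gas phase (above the reactant as the data set optimised it on its own).

How do the two sides compare in energy? The calculation gives a 6.8 kcal/mol reaction energy in electronic energy at B3LYP-D3/TZVP in the gas phase (between the molecules of the two sides, each as the data set optimised it on its own).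

And the back reaction, the addition of the hydroxylamine to the nitrile? For it the calculation gives a reverse barrier of 68.6 kcal/mol in electronic energy at B3LYP-D3/TZVP in the gas phase (above the separate products, each as the data set optimised it on its own).

In short: a barrier of 75.4 kcal/mol in electronic energy at B3LYP-D3/TZVP in the gas phase (above the reactant as the data set optimised it on its own); a reaction energy of 6.8 kcal/mol in electronic energy at B3LYP-D3/TZVP in the gas phase (between the molecules of the two sides, each as the data set optimised it on its own).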